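`FC(F)(F)c1ccc([N:1]=[N+:7]=[N-:6])cc1.[CH:5]#[CH:4]>>FC(F)(F)c1ccc(-[n:1]2[n:7][n:6][cH:4][cH:5]2)cc1`

`C[Si](C)(C)[N:1]=[N+:7]=[N-:6].[CH:5]#[CH:4]>>C[Si](C)(C)[n:1]1[n:7][n:6][cH:4][cH:5]1`

One class holds both reactions shown: taken from left to right as drawn, either one is a 1,3-dipolar cycloaddition of an azide to an alkyne.

One group is swapped, the one on N1: the 4-(trifluoromethyl)phenyl member has a 4-(trifluoromethyl)phenyl ring there, the trimethylsilyl member a trimethylsilyl group. Left-hand side of each reaction: two molecules. One is the azide, with N1 bonded to N7 and N7 to N6, drawn with a plus charge on N7 and a minus charge on N6. The other is ethyne, with C5 triple-bonded to C4. Right-hand side: one uncharged molecule, a five-membered ring running N1, N7, N6, C4, C5 and back to N1.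

New bonds on the right-hand side, same in both members: N1-C5 and N6-C4. Gone: the triple bond of C5-C4, whose two atoms are now ring neighbours, and the two formal charges on N7 and N6. No pair of atoms bonded on the left-hand side is parted on the right-hand side.

The changed group stands directly on an atom whose bonds change, on both sides: N1 is the end atom of the azide on the left-hand side and the ring nitrogen bonded to C5 on the right-hand side. In the 4-(trifluoromethyl)phenyl member, a carbon of the benzene ring is bonded to N1, with the trifluoromethyl group further off, at the para position of that ring. In the trimethylsilyl member, silicon is bonded to N1 and carries the three methyl groups.

Lower means more negative or less positive, and a lower member is named only where the two differ by more than 1.0 kcal/mol; the level B3LYP-D3(BJ)/def2-SVP and electronic energy are common to the four reaction energies; structures are not part of the comparison: reactants and products are the gas-phase ones in both media; right-hand side less left-hand side, taken between the separate, relaxed molecules of the two sides: that is either member's reaction energy.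

In the gas phase, -72.1 kcal/mol is computed as the reaction energy of the 4-(trifluoromethyl)phenyl member, -69.0 kcal/mol as that of the trimethylsilyl member; the two differ by 3.1 kcal/mol, with the 4-(trifluoromethyl)phenyl member the lower.

In a conductor-like polarizable continuum model of toluene the reaction energy of the 4-(trifluoromethyl)phenyl member is -72.5 kcal/mol and that of the trimethylsilyl member -69.6 kcal/mol: the 4-(trifluoromethyl)phenyl member is lower in reaction energy by 2.9 kcal/mol.

The difference, the trimethylsilyl member's reaction energy less the 4-(trifluoromethyl)phenyl member's, is what a formal exchange would cost or give: the trimethylsilyl member's reaction forwards together with the 4-(trifluoromethyl)phenyl member's backwards.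

From the gas phase to the conductor-like model of toluene, -0.4 kcal/mol is the shift of the 4-(trifluoromethyl)phenyl member's reaction energy and -0.6 kcal/mol that of the trimethylsilyl member's; the difference reads +3.1 kcal/mol in the gas phase and +2.9 kcal/mol in the conductor-like model of toluene and so changes by 0.2 kcal/mol.

Within the class (420 counted pairs from 327 reactions), signs aside, the median is 0.6 kcal/mol for a reaction energy's shift and 0.2 kcal/mol for a difference's change, and 0.6 kcal/mol bounds the change in eight pairs out of ten; a lower member can be named in the gas phase in 264 pairs: in the conductor-like model of toluene the same member is lower in 237, the other in none, and the call is too close in 27; that count includes this pair.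

If the pair is a new one of this class, take the difference in the conductor-like model of toluene to be its value in the gas phase: within 0.6 kcal/mol of that value eight times out of ten; the lower member stays the lower in 237 of 264 pairs that can be ranked; the 0.2 kcal/mol of a difference compares with 0.6 kcal/mol for a reaction energy on its own: at least double; agreement between the two settings is counted; the accuracy of the continuum model is a separate matter.

The rule, applied to this pair, misses by 0.2 kcal/mol, within the 0.6 kcal/mol allowed; and the 4-(trifluoromethyl)phenyl member keeps the lower reaction energy from the gas phase to the conductor-like model of toluene.

How often such an estimate holds was counted on some computed cases of the class; for further cases it may hold less often.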